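`C[C:5](C)=[C:2]=O.CC[C:3](C)=[C:8]=O`

Bonds to make: C5-C8 and C2-C3, as `C[C:5](C)=[C:2]=O.CC[C:3](C)=[C:8]=O>>CC[C@@:3]1(C)[C:2](=O)[C:5](C)(C)[C:8]1=O` draws it; bonds to take from double to single: C5-C2 and C3-C8.

As drawn, from left to right, this step is a [2+2] cycloaddition of two ketenes to a cyclobutane-1,3-dione.

The left molecule is dimethylketene. C5 carries two methyl groups and a double bond to C2, and C2 carries a second double bond, to oxygen, which gives it a double bond on each side. The right molecule is ethylmethylketene. C3 carries one methyl group, one ethyl group and a double bond to C8, and C8 has its own double bond to oxygen. Neither molecule has a hydrogen on a reacting atom, and neither is drawn with a formal charge.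

The four reacting atoms are all carbon and come in two kinds: C5 and C3 are the substituted ends, C2 and C8 the carbonyl carbons. Each new bond joins one kind to the other and runs between the two molecules: C5 bonds to C8, and C3 bonds to C2. Nothing breaks outright. C5-C2 drops to a single bond, and C3-C8 drops to a single bond. The two carbon-oxygen double bonds are drawn on both sides of the arrow, and the methyl and ethyl groups are untouched.

New in the product is a four-membered ring in which the two carbonyl carbons alternate with the two substituted carbons. C2 and C8 are now ketone carbons, each bonded to C3 and C5, and C5 and C3 each bear four bonds to carbon: two in the ring, two to their alkyl groups.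

In this class two molecules meet at the saddle point; level, geometries and harmonic frequencies: B3LYP-D3(BJ)/def2-SVP, gas phase; both barriers count from the separated molecules.

Added here is the change in zero-point energy, the energy that a molecule's vibrations keep even at absolute zero.

14.7 kcal/mol in electronic energy, 16.1 kcal/mol with zero-point energy: a correction of +1.4 kcal/mol.

In the 99 reactions counted for this class the median correction is +1.2 kcal/mol, four in five from +0.7 kcal/mol to +1.7 kcal/mol.

For a further reaction of the class: its electronic barrier plus 1.2 kcal/mol, margin 0.5 kcal/mol: enough in at least four of five counted reactions.

For this reaction the sum is 15.9 kcal/mol, the computed barrier 16.1 kcal/mol: a gap of 0.2 kcal/mol, inside the margin.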